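Student: When people quote "the barrier" for this silicon shift, which number do they mean?

Tutor: Several numbers can carry that name for one and the same saddle point, and the place to begin is the molecules themselves, `c1cc([SiH2:2][CH2:1][C:3]#[N:7])ccn1>>c1cc([SiH2:2][N:7]=[C:3]=[CH2:1])ccn1`. On the left, Si2 carries two hydrogens and a pyridine ring, joined through the ring carbon opposite the ring nitrogen. Its other neighbour is C1, a methylene carbon, and C1 carries the cyano group, with C3 as its carbon and N7 as its nitrogen. On the right, Si2 carries the same ring and hydrogens, but it stands on N7, and the chain runs from N7 through C3 to a methylene end at C1. As drawn, from left to right, this step is a 1,3 shift of silicon from carbon to nitrogen in alpha-silyl nitriles. Reading the two sides against each other, Si2-N7 forms and Si2-C1 breaks. C1-C3 rises to a double bond, and C3-N7, triple on the left, is double on the right.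

Now the open questions. How high is the saddle point that joins these two structures? From which point is its height counted? What becomes of the number at other levels of theory, and what becomes of it when a surrounding medium enters? And where does the step end?

Energies are given in electronic energy at ωB97M-V/def2-TZVP//B3LYP-D3(BJ)/def2-SVP in the gas phase and a barrier is counted from the reactant at its lowest located minimum, unless something else is named. On that footing, the calculation gives the step a barrier of 51.7 kcal/mol in electronic energy above the reactant at its lowest located minimum at ωB97M-V/def2-TZVP//B3LYP-D3(BJ)/def2-SVP in the gas phase.

The path itself, traced from the saddle point toward the reactant side, ends in a minimum of its own, and this is a second starting point. Counted from there, the step has a barrier of 51.6 kcal/mol in electronic energy above the minimum at the reactant end of the path at ωB97M-V/def2-TZVP//B3LYP-D3(BJ)/def2-SVP in the gas phase.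

Next comes the level of theory. With the saddle point and the minima on both sides kept as optimised at B3LYP-D3(BJ)/def2-SVP, the barrier in electronic energy above the reactant at its lowest located minimum in the gas phase comes to 54.8 kcal/mol at B3LYP-D3(BJ)/def2-SVP, 53.4 kcal/mol at M06-2X/6-311+G(d,p), 49.7 kcal/mol at PBE0-D3(BJ)/def2-TZVP, 56.5 kcal/mol at ωB97X-D/6-311+G(d,p) and 51.7 kcal/mol at ωB97M-V/def2-TZVP. What is the shift for each level beside the one that made the geometries? With B3LYP-D3(BJ)/def2-SVP as the reference, M06-2X/6-311+G(d,p)//B3LYP-D3(BJ)/def2-SVP gives a barrier, counted from the reactant at its lowest located minimum, that is 1.4 kcal/mol lower, in electronic energy in the gas phase. The next comparison has the same form: with B3LYP-D3(BJ)/def2-SVP as the reference, PBE0-D3(BJ)/def2-TZVP//B3LYP-D3(BJ)/def2-SVP gives a barrier, counted from the reactant at its lowest located minimum, that is 5.1 kcal/mol lower, in electronic energy in the gas phase. A third comparison runs the same way: with B3LYP-D3(BJ)/def2-SVP as the reference, ωB97X-D/6-311+G(d,p)//B3LYP-D3(BJ)/def2-SVP gives a barrier, counted from the reactant at its lowest located minimum, that is 1.7 kcal/mol higher, in electronic energy in the gas phase.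

Last comes the medium, with two continuum models for each of two solvents. For the first solvent, at B3LYP-D3(BJ)/def2-SVP, in electronic energy, a conductor-like polarizable continuum model of acetonitrile in place of the gas phase raises the barrier, counted from the reactant at its lowest located minimum, by 3.0 kcal/mol, and at B3LYP-D3(BJ)/def2-SVP, in electronic energy, the SMD (solvation model based on density) continuum model of acetonitrile in place of the gas phase raises the barrier, counted from the reactant at its lowest located minimum, by 3.1 kcal/mol. For the second solvent, at B3LYP-D3(BJ)/def2-SVP, in electronic energy, a conductor-like polarizable continuum model of toluene in place of the gas phase raises the barrier, counted from the reactant at its lowest located minimum, by 1.6 kcal/mol, and at B3LYP-D3(BJ)/def2-SVP, in electronic energy, the SMD (solvation model based on density) continuum model of toluene in place of the gas phase raises the barrier, counted from the reactant at its lowest located minimum, by 1.3 kcal/mol.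

Where does the step lead? The step has a reaction energy that comes to 8.5 kcal/mol in electronic energy between the minima at the two ends of the path at B3LYP-D3(BJ)/def2-SVP in the gas phase. The path shows a reaction energy that comes to 10.0 kcal/mol in electronic energy between the minima at the two ends of the path at ωB97M-V/def2-TZVP//B3LYP-D3(BJ)/def2-SVP in the gas phase.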